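I start from the drawing: `CC(C)(C)[C:8]#[N+:6][CH2-:2].c1coc([C:1]#[CH:3])n1>>CC(C)(C)[C:8]1=[N:6][CH2:2][CH:3]=[C:1]1c1ncco1`. This is the tert-butyl member. N6 joins C8 to the methylene carbon C2. N6 carries the positive formal charge and C2 the negative one. The tert-butyl group stands on C8. The alkyne partner is `[CH:3]#[C:1]c1ncco1`. C1 carries the oxazole ring, and C3 carries one hydrogen.

What is changed? One group. The second member starts from `[CH2-:2][N+:6]#[C:8]c1ccc(F)cc1` and the same alkyne. The 4-fluorophenyl group stands on C8 in place of the tert-butyl group. Nothing else differs in the drawing.

Which bonds must form? Two: C8-C1 and C2-C3. The changed group therefore sits directly on a carbon that takes on a new bond. The triple bonds C1-C3 and N6-C8 are drawn as double bonds in the product.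

The forecaster pictured the ylide as the electron-rich partner and the alkyne as the electron-poor one. The forecaster reasoned that the barrier would depend on the height of the dipole's occupied frontier orbital and on the price of bending the dipole. The forecaster expected the 4-fluorophenyl group to conjugate with the ylide, leaving the dipole less nucleophilic and dearer to bend. The fluorine should add a mild withdrawing pull. A tert-butyl group should push that orbital up and should give up no conjugation on bending. The forecaster concluded that the tert-butyl member would have the lower barrier, and it judged the size of the gap as well.

What follows is electronic energy at ωB97M-V/def2-TZVP on geometries from B3LYP-D3(BJ)/def2-SVP in the gas phase wherever nothing else is named, with each barrier counted from the separated molecules. On the direction, the blind forecast that the tert-butyl member would have the lower barrier holds: the barrier in electronic energy above the separated molecules at ωB97M-V/def2-TZVP//B3LYP-D3(BJ)/def2-SVP in the gas phase for the 4-fluorophenyl member, 3.9 kcal/mol, is higher than that for the tert-butyl member, 2.2 kcal/mol. The blind forecast of 2.5 kcal/mol for the gap by which the tert-butyl member would lie below the other, both barriers taken in electronic energy above the separated molecules at ωB97M-V/def2-TZVP//B3LYP-D3(BJ)/def2-SVP in the gas phase, came out 0.8 kcal/mol too large, which counts as a hit. Going from tert-butyl to 4-fluorophenyl on C8, the barrier in electronic energy above the separated molecules at ωB97M-V/def2-TZVP//B3LYP-D3(BJ)/def2-SVP in the gas phase of the 4-fluorophenyl member lies 1.7 kcal/mol above that of the tert-butyl member.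

Now I turn to the transition states. By bond order is meant the Wiberg bond order in the IAO basis, by charge the IAO charge, at B3LYP-D3(BJ)/def2-SVP. The bond to ask about is C8-C1, on the carbon that carries the changed group. Next comes C2-C3, at the methylene end. The transition state is early in both members. For these bonds and the reacting carbons, the two members are about the same in the share of its change in bond order that C8-C1 has made, the share of its change in bond order that C2-C3 has made, the charge on C8, the charge on C2, the charge on C1 and the charge on C3, all at the transition state.

Where does the step end? The product ring has five atoms, drawn as `CC(C)(C)C1=NCC=C1c1ncco1` and `Fc1ccc(C2=NCC=C2c2ncco2)cc1`. For these two products, the reaction energy in electronic energy between the separate, relaxed molecules of the two sides at ωB97M-V/def2-TZVP//B3LYP-D3(BJ)/def2-SVP in the gas phase for the tert-butyl member, -99.7 kcal/mol, is lower than that for the 4-fluorophenyl member, -96.9 kcal/mol.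

One comparison of the two barriers remains. The barrier in electronic energy above the separated molecules at B3LYP-D3(BJ)/def2-SVP in the gas phase for the tert-butyl member, -0.8 kcal/mol, is lower than that for the 4-fluorophenyl member, 1.0 kcal/mol.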